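For the step `c12cc(-c3n(c4[n:8]cccc4n3)C3CCCC3)ccc1n(cc2)C.[CH3:6][Br:3]>>n1(C)ccc2cc(ccc12)-c1n(C2CCCC2)c2[n+:8](cccc2n1)[CH3:6].[Br-:3]`, how high is the barrier and what lengths do the two changing bonds have at the saddle point?

The forecaster could see the structures and the bonds that change; it could see no number of the calculation. In the substrate, N8 is a ring nitrogen of the six-membered ring and bears no methyl group. In the product it bears C6 and a positive charge. N8-C6 forms and C6-Br3 breaks, so two neutral molecules give a cation and bromide. The drawing shows a displacement of halide from an alkyl halide by the ring nitrogen of a pyridine-type heteroarene.

The forecaster pictured the lone pair of N8 attacking C6 from the back of the C6-Br3 bond. The forecaster reasoned that only mutual attraction and the polarisability of the substrate would stabilise the growing charges. It expected an uphill step for that reason. The forecaster expected the fused imidazole ring and the methylindole substituent to make N8 somewhat more nucleophilic than plain pyridine, and it expected this to lower the barrier a little. The forecaster judged that the cyclopentyl group near the incoming methyl group would add a penalty. It judged that the small methyl electrophile would keep that penalty limited. Attractive contact between the partners was thought to offset part of the cost. The forecaster inferred one figure for the barrier from these effects. It expected a late transition state because charge separation would be costly and the bromide would have to move far. It expected C6-Br3 to be stretched well beyond its normal length and N8-C6 to be fairly advanced.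

Behind both energies and geometries stands OrbMol v2, a neural network potential. The scale is gas-phase electronic energy, from the separated molecules, save where noted.

For this step the calculation shows a 28.4 kcal/mol barrier. The blind forecast of 21.0 kcal/mol for the barrier proved 7.4 kcal/mol too low. One starting conformer stands behind the barrier.

Now the geometry. Around C6 the computed structure has an angle N8-C6-Br3 of 176° in the transition structure. Bond orders (Wiberg) and charges were computed with GFN2-xTB. The same structure has N8-C6 with a bond order of 0.41 at the transition state and C6-Br3 with a bond order of 0.52.

Bromomethane has a C6-Br3 separation of 1.94 Å at the reactant end of the path. Against this stands a C6-Br3 distance of 2.50 Å in the transition structure, and the guess of 2.45 Å for C6-Br3 proved 0.05 Å too short.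

The product has N8-C6 of length 1.47 Å at the product end. On the forming side comes an N8-C6 distance of 1.91 Å at the saddle, and the forecast of 2.02 Å for N8-C6 was 0.11 Å too long. The potential approximates ωB97M-V with def2-TZVPD.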